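How much does the barrier of this azide step differ from one level of theory to another?

Good question, and the place to begin is the step as drawn: `N#Cc1ccc([N:7]=[N+:1]=[N-:2])cc1.C1C[CH:3]=[CH:6]O1>>N#Cc1ccc([N:7]2[N:1]=[N:2][C@H:6]3OCC[C@@H:3]23)cc1`. N7 carries a benzene ring, and that ring holds a cyano group at the para position. N1 stands between N7 and N2, and N2 ends the chain. In the other molecule, C6 is bonded to the ring oxygen and C3 to a ring methylene group. Two bonds form, N7-C3 and N2-C6. C3-C6 drops to a single bond, and N7-N1 drops to a single bond.

As drawn, from left to right, this step is a 1,3-dipolar cycloaddition of an azide to an alkene.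

At the saddle point the reacting atoms form a ring of five atoms. That saddle point and the minima on both sides were optimised at B3LYP-D3(BJ)/def2-SVP in gas phase, and every other level here is a single point on those geometries. So what barrier does each level give for this one saddle point, and how far does each stand from the value at the geometry's own level?

Let us fix the convention: unless something else is named, an energy here is an electronic energy at B3LYP-D3(BJ)/def2-SVP in the gas phase and a barrier is counted from the separated molecules. The geometry's own level has a barrier of 12.8 kcal/mol above the separated molecules, in electronic energy at B3LYP-D3(BJ)/def2-SVP in the gas phase. Another functional on the same basis set brings a barrier of 13.1 kcal/mol above the separated molecules, in electronic energy at PBE0-D3(BJ)/def2-SVP//B3LYP-D3(BJ)/def2-SVP in the gas phase. A third functional on that basis set comes in with a barrier of 17.6 kcal/mol above the separated molecules, in electronic energy at ωB97X-D/def2-SVP//B3LYP-D3(BJ)/def2-SVP in the gas phase. Two levels then carry basis sets of their own. The first of them arrives at a barrier of 18.4 kcal/mol above the separated molecules, in electronic energy at M06-2X/6-311+G(d,p)//B3LYP-D3(BJ)/def2-SVP in the gas phase. The second arrives at a barrier of 19.6 kcal/mol above the separated molecules, in electronic energy at ωB97M-V/def2-TZVP//B3LYP-D3(BJ)/def2-SVP in the gas phase.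

Now the other end of the step: what separates the reactants from the product? The geometry's own level has a -31.8 kcal/mol reaction energy between the separate, relaxed molecules of the two sides, in electronic energy at B3LYP-D3(BJ)/def2-SVP in the gas phase. The calculation then brings a -39.3 kcal/mol reaction energy between the separate, relaxed molecules of the two sides, in electronic energy at PBE0-D3(BJ)/def2-SVP//B3LYP-D3(BJ)/def2-SVP in the gas phase. Next stands a -38.5 kcal/mol reaction energy between the separate, relaxed molecules of the two sides, in electronic energy at ωB97X-D/def2-SVP//B3LYP-D3(BJ)/def2-SVP in the gas phase. After it comes a -35.3 kcal/mol reaction energy between the separate, relaxed molecules of the two sides, in electronic energy at M06-2X/6-311+G(d,p)//B3LYP-D3(BJ)/def2-SVP in the gas phase. The series closes with a -34.8 kcal/mol reaction energy between the separate, relaxed molecules of the two sides, in electronic energy at ωB97M-V/def2-TZVP//B3LYP-D3(BJ)/def2-SVP in the gas phase.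

Back to your question, then, with the levels in the same order. For the second functional, going from B3LYP-D3(BJ)/def2-SVP to PBE0-D3(BJ)/def2-SVP//B3LYP-D3(BJ)/def2-SVP, in electronic energy in the gas phase, moves the barrier, counted from the separated molecules, by 0.3 kcal/mol: the two values count as about the same. For the third, going from B3LYP-D3(BJ)/def2-SVP to ωB97X-D/def2-SVP//B3LYP-D3(BJ)/def2-SVP, in electronic energy in the gas phase, raises the barrier, counted from the separated molecules, by 4.8 kcal/mol. Turning to the levels with their own basis sets, going from B3LYP-D3(BJ)/def2-SVP to M06-2X/6-311+G(d,p)//B3LYP-D3(BJ)/def2-SVP, in electronic energy in the gas phase, raises the barrier, counted from the separated molecules, by 5.6 kcal/mol. And for the remaining level, going from B3LYP-D3(BJ)/def2-SVP to ωB97M-V/def2-TZVP//B3LYP-D3(BJ)/def2-SVP, in electronic energy in the gas phase, raises the barrier, counted from the separated molecules, by 6.8 kcal/mol.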